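`c1cc(-c2ccoc2)[n:1][c:7]([N:8]=[N+:9]=[N-:6])c1>>c1cc(-c2ccoc2)[n:1]2[n:6][n:9][n:8][c:7]2c1`

`Fc1ccc[c:7]([N:8]=[N+:9]=[N-:6])[n:1]1>>Fc1ccc[c:7]2[n:8][n:9][n:6][n:1]12`

As drawn, from left to right, either reaction is an azide-tetrazole ring closure.

Both reactions share one core. Each starts from a pyridine ring with an azide group on a carbon next to the ring nitrogen. The ring nitrogen is N1, that carbon is C7, and the azide chain runs from C7 through N8 and N9 to its free end, N6. The new bond joins that free end to the ring nitrogen: N1-N6 forms, and the azide chain becomes part of a new ring. As drawn, no bond breaks. Nothing leaves and nothing comes in, and each product holds exactly the atoms of its azide.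

The one change between the two sits on the other ring carbon bonded to N1. That carbon carries a furyl group in the 3-furyl member and a fluorine atom in the fluoro member. The group therefore stands next to N1, an atom that gains a bond, and not on it. The three remaining ring carbons carry hydrogen in both.

Each product has a five-membered tetrazole ring, made of four nitrogens and one carbon, fused to the six-membered ring. The two rings share N1 and C7, and the changed group stays on the six-membered ring.

The numbers compared are barriers at B3LYP-D3(BJ)/def2-SVP in the gas phase; two barriers that lie 1.0 kcal/mol or less apart count as too close to call; both members' barriers are counted from the reactant at its lowest located minimum; the geometries come from B3LYP-D3(BJ)/def2-SVP for both kinds of energy, the harmonic frequencies from the same level; for the free energies every molecule counts as an ideal gas at 1 atm and 298.15 K.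

In electronic energy the barrier is 19.6 kcal/mol for the 3-furyl member and 24.7 kcal/mol for the fluoro member: the 3-furyl member has the lower barrier, by 5.1 kcal/mol.

The 3-furyl member's barrier stands at 20.1 kcal/mol and the fluoro member's at 25.0 kcal/mol in free energy: the two lie 4.9 kcal/mol apart, and the 3-furyl member has the lower barrier.

The barriers move by +0.5 kcal/mol for the 3-furyl member and by +0.3 kcal/mol for the fluoro member between electronic energy and free energy; taken as the fluoro member's barrier less the 3-furyl member's, the gap is +5.1 kcal/mol in electronic energy and +4.9 kcal/mol in free energy, a move of 0.2 kcal/mol.

For the 424 pairs counted in this class, which 368 reactions make up, the same change of the kind of energy moves a barrier by 0.3 kcal/mol in the median and a pair's gap by 0.1 kcal/mol, sizes without sign; eight of ten gaps move by 0.3 kcal/mol or less; where the gap is called in electronic energy, in 82 pairs, the order holds in free energy in 79, turns in none and is too close to call in 3; this pair is one of those counted.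

When a further pair of the class is taken up, what the gap is in electronic energy serves as the estimate in free energy, and eight of ten stay within 0.3 kcal/mol of that; against a gap's 0.1 kcal/mol, a barrier's own median move is 0.3 kcal/mol: twice as much or more; how true the harmonic treatment is lies outside these numbers.

This pair's gap moves by 0.2 kcal/mol, within the allowance of 0.3 kcal/mol; the order of the two holds, with the 3-furyl member the lower in electronic energy as in free energy.

How often such an estimate holds was counted on some computed cases of the class; for further cases it may hold less often.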